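Two epoxide rings sit on a four-membered carbon ring in the reactant, one on each of two opposite edges, and the reacting atoms lie in one of them: `O1[C@@H]2[C@H]1[C@@H:1]1[O:6][C@H:2]21>>O1[C@@H]2[C@H]1[CH2:1][O+:6]=[C-:2]2`. This step is classed by the bonds that change in it: a carbon-hydrogen bond forms, a carbon-carbon bond breaks, a carbon-hydrogen bond breaks and a carbon-oxygen single bond becomes a double bond; the other members are steps that start from one molecule, taken from two public data sets and computed anew, that share this pattern. The class takes in which changing bonds share an atom and leaves out all else in a structure; in size the members go up to 10 non-hydrogen atoms.

C1 and C2 are neighbours in the four-membered ring, and O6 bridges them as the oxygen of their epoxide. Each of these two carbons carries one hydrogen, and the one on C2 is H2. Apart from O6 and each other, C1 is joined to one carbon of the second epoxide and C2 to the other carbon of that epoxide. The whole molecule is four carbons, two oxygens and four hydrogens, with no substituent on any ring. C2-H2 breaks and C1-H2 forms, which puts H2 on C1. C2-C1 is the edge shared by the four-membered ring and the epoxide around O6; it breaks, and both of these rings open. O6-C2 rises to a double bond. At the saddle point C1, C2 and H2 form a three-membered ring, and O6 lies outside it. The product `[C-:2]1=[O+:6][CH2:1][C@H]2O[C@@H]12` has a new five-membered ring made of C1, O6, C2 and the two carbons of the second epoxide. C1 is now a methylene carbon, C2 bears no hydrogen and a formal negative charge, and O6 bears a formal positive charge.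

Measured from the minimum at the reactant end of the path, the two barriers share one level, B3LYP-D3(BJ)/def2-SVP in the gas phase, which also gave geometries and harmonic frequencies; in this class one molecule passes through the saddle point. No vibration is ever at rest; what all of them keep at absolute zero is the zero-point energy, and its change enters the barrier. This step has an electronic barrier of 58.4 kcal/mol; with zero-point energy it stands at 55.4 kcal/mol: a correction of -3.0 kcal/mol. In the 199 steps counted for this class the median correction is -4.3 kcal/mol, four in five from -5.3 kcal/mol to -3.2 kcal/mol; this step's correction lies over that range. To estimate a further step of this class, take 4.3 kcal/mol off its electronic barrier and expect to be within 1.1 kcal/mol, as for at least four in five counted steps. Applied here the rule yields 54.1 kcal/mol, the calculation 55.4 kcal/mol; that leaves 1.3 kcal/mol, which is outside the margin.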